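I take the step as drawn: `c1cc2c(c(c(=O)[nH]c2[c:9]([O-:2])c1OC)C)-c1cc(c(c(SC)c1)OC)OC.c1cc(ccc1[CH2:5][Br:8])F>>c12ccc([c:9]([O:2][CH2:5]c3ccc(F)cc3)c1[nH]c(=O)c(C)c2-c1cc(SC)c(c(OC)c1)OC)OC.[Br-:8]`.

The forecaster pictured O2 attacking C5 from the rear with bromide leaving. I check the drawing. O2 is bonded to C9 and carries the negative charge. C5 is a methylene carbon bonded to Br8 and to the ring that bears fluorine. O2-C5 forms and C5-Br8 breaks. I call the anion the substrate and its partner the fluorobenzyl bromide.

Now the height. The forecaster reasoned that the charge on O2 would spread into the ring and, mistakenly, into the lactam; resonance carries that charge only into the ring that bears O2. It expected the neighbouring lactam nitrogen-hydrogen group to steady the oxygen and to give up part of that help as charge moved to bromide. The forecaster concluded that O2 should be a softer and weaker nucleophile than a simple alkoxide. It thought the barrier should therefore stay clear of negligible.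

Then the other partner. The forecaster judged C5 to be open to attack. It expected the ring on C5 to ease the transition state by overlap with the breaking and forming bonds. In the forecaster's view, bromide would be an excellent leaving group.

Next, the lengths. The forecaster expected C5-Br8 to be stretched beyond its normal length at the transition state. It expected the forming O2-C5 bond to be long there as well.

In kind, the step is a displacement of halide from an alkyl halide by an aryloxide.

I want the calculated height now.

The neural network potential OrbMol v2 gave the energies and geometries.

The scale is gas-phase electronic energy, from the two partners' complex, unless said otherwise.

I commit to one number. The step has a barrier of 13.4 kcal/mol. The blind forecast of 11.0 kcal/mol for the barrier lies 2.4 kcal/mol under the calculated value. The barrier comes from one initial conformer.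

I look at the saddle point itself. Its geometry has an angle O2-C5-Br8 of 165° in the transition state.

Charges come next. GFN2-xTB yielded charges and Wiberg bond orders. The substrate has given up charge at the transition state, and the fluorobenzyl bromide has taken up charge at the saddle point.

Then I read the bonds in that same picture. The saddle point has O2-C5 with a bond order of 0.29 at the saddle and C5-Br8 with a bond order of 0.46. I turn to the ring's link to the oxygen and read C9-O2 with a bond order of 1.29.

Now the two lengths, one bond at a time. I begin with the bromide side. The reactant has C5-Br8 at 1.98 Å at the reactant end of the path. The saddle point has a C5-Br8 separation of 2.48 Å in the transition state. The forecast of 2.33 Å for C5-Br8 is 0.15 Å shorter than the calculated value.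

The oxygen side is my last question. The product has O2-C5 measuring 1.45 Å at the end of the path. The saddle point has O2-C5 of length 2.07 Å at the saddle point. The forecast of 2.05 Å for O2-C5 is 0.02 Å shorter than the calculated value. The potential was built to copy ωB97M-V in def2-TZVPD.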